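The bonds to be made and broken stand in the drawing: `FC(F)[CH2:8][OH:4].COC(=O)C[N:7]=[C:1](C)C>>FC(F)[CH:8]=[O:4].COC(=O)C[NH:7][CH:1](C)C`. The step drawn here, read from left to right, is an uncatalysed transfer of two hydrogens from an alcohol to an imine. New on the product side are H8-C1 and H4-N7; gone are H8-C8 and O4-H4. On the left stand an alcohol and an imine, on the right an aldehyde and an amine. The alcohol `[OH:4][CH2:8]C(F)F` carries its hydroxyl group on C8, and C8 also holds H8, a second hydrogen and a difluoromethyl group. O4 is the hydroxyl oxygen, and H4 is its hydrogen. The imine `COC(=O)C[N:7]=[C:1](C)C` has its double bond between C1 and N7. C1 bears two methyl groups, and N7 bears a methylene group attached to a methyl ester. Neither C1 nor N7 carries a hydrogen in the imine. C8-O4 rises to a double bond in the aldehyde `[O:4]=[CH:8]C(F)F`, where C8 carries one hydrogen and the difluoromethyl group. C1-N7 drops to a single bond in the amine `COC(=O)C[NH:7][CH:1](C)C`. There C1 carries the former H8 and two methyl groups, and N7 carries the former H4 and the methylene group. One set of geometries, optimised at B3LYP-D3(BJ)/def2-SVP, serves both levels; reaction energies are differences between the separate, relaxed molecules of the two sides; the comparison is of electronic energies in the gas phase. This step's reaction energy reads 5.0 kcal/mol at M06-2X/def2-TZVP and 3.3 kcal/mol at ωB97M-V/def2-TZVP: the reaction energy shifts by -1.7 kcal/mol. Among the 188 steps counted for this class, the shift has a median of -1.2 kcal/mol, eight of ten from -1.6 kcal/mol to -0.9 kcal/mol; this step, not one of those counted, lies under that span. As to a further step of the class, take 1.2 kcal/mol off its reaction energy at M06-2X/def2-TZVP to estimate the one at ωB97M-V/def2-TZVP, with a margin of 0.4 kcal/mol, as far as that span reaches from the median; that margin is on the change of level alone. Worked on this step, 5.0 kcal/mol less 1.2 kcal/mol makes 3.8 kcal/mol; at ωB97M-V/def2-TZVP the calculation gives 3.3 kcal/mol, a gap of 0.5 kcal/mol, outside the margin; taken over unchanged, the value at M06-2X/def2-TZVP would lie 1.7 kcal/mol from the one at ωB97M-V/def2-TZVP.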